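`O=[C:5]1[CH:8]=[C:6](C2OCCO2)[C@@H:7]1F`

The one bond that has to break is C5-C7, in the step drawn as `O=[C:5]1[CH:8]=[C:6](C2OCCO2)[C@@H:7]1F>>O=[C:5]=[CH:8]/[C:6](C1OCCO1)=[CH:7]/F`. No new pair of atoms gets joined here. Reading across the drawing, C5-C8 rises to a double bond and C6-C7 rises to a double bond, while C8-C6 drops to a single bond. As drawn, from left to right, this step is an electrocyclic ring opening of a cyclobutenone to a vinylketene.

Now for what sits where. The starting material is built on a four-membered ring of carbon atoms. C5 is the carbonyl carbon, and its oxygen stays on it from left to right. C7 carries the fluorine and one hydrogen, and it is a stereocentre on the left. C6 carries a five-membered ring with two oxygens, attached through the carbon between those oxygens. C8 carries a single hydrogen. The fluorine therefore stands on one end of the breaking bond, and the carbonyl oxygen stands on the other. The oxygen ring stands on C6, the neighbour of C7. On the right, C6 and C7 are the two ends of an alkene, with the oxygen ring on one end and the fluorine on the other.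

That leaves plain questions. How long has C5-C7 become at the top of the climb? Have the other ring bonds changed by then, or do they wait? Does either end of the breaking bond change its charge on the way? What does the whole thing cost, and where does it finish?

Before the answers, a word on terms: charges are IAO charges and bond orders are Wiberg bond orders in the IAO basis, at B3LYP-D3(BJ)/def2-SVP.

The optimised structures have C5-C7 measuring 1.57 Å at the reactant end of the path and C5-C7 measuring 2.08 Å at the transition state. The bonding numbers for the same saddle structure give C5-C7 with a bond order of 0.43. C5-C7 has covered 55% of the way to its product bond order. The remaining ring bonds have moved too, with C5-C8 with a bond order of 1.33, C6-C7 with a bond order of 1.30 and C8-C6 with a bond order of 1.40. Placing this structure along the path, the saddle point is central.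

And the two ends of the breaking bond? The carbonyl carbon has a charge of 0.36 e on C5 at the reactant end of the path and then a charge of 0.37 e on C5 at the transition state. The fluorine-bearing carbon has a charge of 0.13 e on C7 at the reactant end of the path and then a charge of 0.06 e on C7 at the transition state.

Now the cost. For the energies, the setting, unless another is named: electronic energy, ωB97M-V/def2-TZVP//B3LYP-D3(BJ)/def2-SVP, the gas phase, with a barrier measured from the reactant at its lowest located minimum. Getting to the saddle point takes a 26.3 kcal/mol barrier at ωB97M-V/def2-TZVP//B3LYP-D3(BJ)/def2-SVP in the gas phase, in electronic energy, above the reactant at its lowest located minimum. The step ends with a -3.6 kcal/mol reaction energy at ωB97M-V/def2-TZVP//B3LYP-D3(BJ)/def2-SVP in the gas phase, in electronic energy, between the reactant and the product, each at its lowest located minimum.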